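In the step `Cl[C:9][CH2:2]c1ccco1>>Cl/[CH:9]=[CH:2]/c1ccco1`, a chlorine atom sits on C9 and a furan ring on the neighbouring C2, the ring joined through the carbon next to its oxygen. As drawn, from left to right, this step is a 1,2-shift of hydrogen in a singlet carbene. The reactant, `Cl[C:9][CH2:2]c1ccco1`, is a chlorocarbene: C9 is the carbene carbon, drawn with no hydrogen, and C2 is a methylene carbon holding H2 and one further hydrogen. The product, `Cl/[CH:9]=[CH:2]/c1ccco1`, is an open-chain alkene, drawn with a hydrogen on each of C2 and C9. New on the product side is the H2-C9 bond, which forms at the carbene carbon. Gone from that side is the H2-C2 bond, which breaks at the methylene carbon. The C2-C9 bond rises to a double bond in the drawing, and this double bond carries the chlorine atom and the furan ring trans to each other, on opposite sides. In this class one molecule becomes another; energies, geometries and harmonic frequencies alike come from B3LYP-D3(BJ)/def2-SVP, gas phase; for both reaction energies the reactant side's energy is taken off the product side's: a difference between the reactant and the product, each at its lowest located minimum. This step's reaction energy: -66.7 kcal/mol in electronic energy, -65.0 kcal/mol with zero-point energy; the correction is +1.7 kcal/mol. Every vibration keeps some energy even at absolute zero, its zero-point energy; as many molecules leave as entered, and what changes is how stiff the vibrations are. Taking every class together, over 14,077 computed steps in which one molecule becomes another, none larger than 26 non-hydrogen atoms, around a median of 0.0 kcal/mol, four in five of the corrections lie from -0.9 kcal/mol to +1.8 kcal/mol; for any such step of a class not counted here the electronic reaction energy stands as the estimate; margin 1.8 kcal/mol. For the 117 steps counted in this class alone the correction has a median of +1.6 kcal/mol and spans +0.8 kcal/mol to +2.0 kcal/mol in four cases of five; this step lies inside that range. With the class known, add 1.6 kcal/mol to a further step's electronic reaction energy to get the one with zero-point energy, with a margin of 0.8 kcal/mol, that range's farthest reach from its median; the two margins come from how far the corrections scatter; the error of the level itself is in neither. Worked on this step, the rule by the count of molecules keeps -66.7 kcal/mol; computed: -65.0 kcal/mol; 1.7 kcal/mol apart, inside the count's margin of 1.8 kcal/mol. Worked with the class's median, -66.7 kcal/mol plus 1.6 kcal/mol comes to -65.1 kcal/mol, 0.1 kcal/mol from the computed -65.0 kcal/mol, inside the class's margin of 0.8 kcal/mol; of the two the class's rule lands nearer.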